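The question is which number the word "barrier" stands for in the step `Clc1ccc([N:2]=[N+:8]=[N-:7])cc1.CC[C:6]#[CH:5]>>CC[c:6]1[n:2](-c2ccc(Cl)cc2)[n:8][n:7][cH:5]1`.

In the azide, N2 carries the chlorophenyl ring, N8 is the central nitrogen with the formal positive charge, and N7 is the end nitrogen with the formal negative charge. In the alkyne, C6 carries the ethyl group and C5 carries a hydrogen. Two bonds must form, N2-C6 and N7-C5. The three nitrogens and the two alkyne carbons then make up a ring of five atoms, and the chlorophenyl ring and the ethyl group stand on neighbouring ring atoms. The step drawn here, read from left to right, is a 1,3-dipolar cycloaddition of an azide to an alkyne.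

How high is the saddle point between the two ends of this step? Does its height stay the same when the kind of energy changes, and when the level or the medium changes?

A convention comes before any answer: energies are given in electronic energy at ωB97M-V/def2-TZVP//B3LYP-D3(BJ)/def2-SVP in the gas phase and a barrier is counted from the separated molecules, unless something else is named. On that convention the calculation finds a barrier of 19.6 kcal/mol at ωB97M-V/def2-TZVP//B3LYP-D3(BJ)/def2-SVP in the gas phase, in electronic energy, above the separated molecules.

Now the kind of energy. Zero-point energy is the next term to enter, and the step shows a barrier of 20.3 kcal/mol at ωB97M-V/def2-TZVP//B3LYP-D3(BJ)/def2-SVP in the gas phase, in electronic energy with zero-point energy, above the separated molecules. Enthalpy comes after it, with a barrier of 19.9 kcal/mol at ωB97M-V/def2-TZVP//B3LYP-D3(BJ)/def2-SVP in the gas phase, in enthalpy, above the separated molecules.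

The free energy of activation is the difference in Gibbs free energy between the saddle point and the starting molecules, at a stated temperature and standard state.

For this quantity the computed value is a barrier of 32.2 kcal/mol at ωB97M-V/def2-TZVP//B3LYP-D3(BJ)/def2-SVP in the gas phase, in free energy (harmonic, 1 atm), above the separated molecules. The treatment of the low modes then yields a barrier of 33.2 kcal/mol at ωB97M-V/def2-TZVP//B3LYP-D3(BJ)/def2-SVP in the gas phase, in free energy (low modes after Grimme, 1 atm), above the separated molecules. The standard state is the remaining choice. With harmonic modes the step shows a barrier of 30.3 kcal/mol at ωB97M-V/def2-TZVP//B3LYP-D3(BJ)/def2-SVP in the gas phase, in free energy (harmonic, 1 M), above the separated molecules. With the low modes after Grimme it shows a barrier of 31.3 kcal/mol at ωB97M-V/def2-TZVP//B3LYP-D3(BJ)/def2-SVP in the gas phase, in free energy (low modes after Grimme, 1 M), above the separated molecules.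

What do other levels give on the same structures? On the geometries optimised at B3LYP-D3(BJ)/def2-SVP, the saddle point's and those of the minima on both sides, the barrier in electronic energy above the separated molecules in the gas phase comes to 13.6 kcal/mol at B3LYP-D3(BJ)/def2-SVP, 16.9 kcal/mol at B3LYP-D3(BJ)/def2-TZVP, 19.0 kcal/mol at ωB97X-D/6-311+G(d,p) and 19.6 kcal/mol at ωB97M-V/def2-TZVP. Two of these levels can be held against the level of the geometries. Set against B3LYP-D3(BJ)/def2-SVP, B3LYP-D3(BJ)/def2-TZVP//B3LYP-D3(BJ)/def2-SVP raises the barrier, counted from the separated molecules, by 3.3 kcal/mol; both barriers are in electronic energy in the gas phase. Set against B3LYP-D3(BJ)/def2-SVP, ωB97X-D/6-311+G(d,p)//B3LYP-D3(BJ)/def2-SVP raises the barrier, counted from the separated molecules, by 5.4 kcal/mol; both barriers are in electronic energy in the gas phase.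

What happens to the barrier in a continuum medium? The barrier, counted from the separated molecules, rises by 1.7 kcal/mol on the way from the gas phase into a conductor-like polarizable continuum model of acetonitrile, at B3LYP-D3(BJ)/def2-SVP, in electronic energy. With a second model of that solvent, the barrier, counted from the separated molecules, moves by 0.8 kcal/mol on the way from the gas phase into the SMD (solvation model based on density) continuum model of acetonitrile, at B3LYP-D3(BJ)/def2-SVP, in electronic energy: the two values count as about the same. A further solvent remains, and here the barrier, counted from the separated molecules, moves by 0.0 kcal/mol on the way from the gas phase into the SMD (solvation model based on density) continuum model of toluene, at B3LYP-D3(BJ)/def2-SVP, in electronic energy: the two values count as about the same.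

Where does the step lead? The step has a -63.6 kcal/mol reaction energy at B3LYP-D3(BJ)/def2-SVP in the gas phase, in electronic energy, between the minima at the two ends of the path. The path ends with a -65.6 kcal/mol reaction energy at ωB97M-V/def2-TZVP//B3LYP-D3(BJ)/def2-SVP in the gas phase, in electronic energy, between the minima at the two ends of the path.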